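As drawn in `Fc1ccccc1[C@@H:2]1[CH2:5][C:6](C(F)(F)F)=[N:8]1>>Fc1ccccc1/[CH:2]=[N:8]/[C:6](C(F)(F)F)=[CH2:5]`, C2 carries one hydrogen and an aryl group, a phenyl ring with fluorine on the carbon ortho to the point of attachment. C5, the neighbour of C2, is a methylene carbon with no substituent. C6, the other neighbour of C5, carries a trifluoromethyl group and is joined by a double bond to N8, and N8 bears no substituent and is joined by a single bond to C2. The reactant is a neutral four-membered ring of three carbon atoms and one nitrogen atom, with one double bond inside the ring. C2 is a stereocentre in the reactant, with its configuration given in the drawing.

The reaction opens this ring: C5-C2 breaks, and no new sigma bond forms between any two atoms. C5-C6 rises to a double bond, and C5 is now a terminal methylene carbon. N8-C2 rises to a double bond, drawn in the (E) form, and C2 now bears its aryl group, its hydrogen and N8 as a flat imine carbon with no stereocentre left. C6-N8 drops to a single bond, and N8 now links the two new double bonds in an open chain.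

32 reactions that we have computed ourselves make up a card (a summary in numbers, counted over reactions of one class) of this reaction's class: each is, as drawn, a four-electron ring opening of a 1-azetine; without exception they start from a 1-azetine with a methoxy, phenyl or trifluoromethyl group at position 2 and an aryl or hetaryl group at position 4; the card takes, of each reaction, the path that forms the new carbon-nitrogen double bond in the (E) form. The setting: electronic energy, ωB97M-V/def2-TZVP//B3LYP-D3(BJ)/def2-SVP, the gas phase; a barrier is measured from the minimum at the reactant end of the path. 31.5 kcal/mol is the card's median barrier, and 30.4 kcal/mol to 34.4 kcal/mol holds eight of ten of its barriers. The card's test on itself: each member is left out in turn and given the median of the others; the mean absolute error is 1.6 kcal/mol, and 69% of the estimates lie within two kcal/mol. The other members' median gives this reaction 31.7 kcal/mol. This reaction's barrier from the calculation itself is 30.9 kcal/mol. Held against the range that eight in ten of the card's barriers fill, this barrier lies inside it. The estimate stands 0.8 kcal/mol too high, which is smaller than the 1.6 kcal/mol that the card errs by on the mean. At the saddle point, C5-C2 spans 2.09 Å to 2.16 Å over the card's middle eight tenths, is estimated at 2.10 Å and calculated at 2.09 Å.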